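In this case the structures as drawn already say where the change sits. The chloro member reacts as `C/[C:2]([CH3:9])=[C:5](\Cl)[CH:7]=[O:6]>>C[C:2](=[CH2:9])/[C:5](Cl)=[CH:7]\[OH:6]`. Hydrogen H9 leaves the methyl carbon C9 on C2 and arrives at the carbonyl oxygen O6, so H9-C9 breaks and H9-O6 forms. In the drawn product C9-C2 rises to a double bond and C5-C7 rises to a double bond, while C2-C5 and C7-O6 each drop to a single bond. C2 also bears a second methyl group. C5 bears the formyl carbon C7 and the group that varies: chlorine in `C[C:2]([CH3:9])=[C:5](Cl)[CH:7]=[O:6]`, a 2-methoxyphenyl ring in `COc1ccccc1[C:5]([CH:7]=[O:6])=[C:2](C)[CH3:9]`. That group stands on neither C9 nor O6, the two atoms that exchange H9; it stands on C5, between C2 and C7.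

The forecaster reasoned that a group on this central atom of the chain would feel little of the charge developing during the transfer. Electronic differences should therefore be muted, and the choice should rest on conjugation in the reactant and on the room available to the group at the transition state. The forecaster expected the twisted aryl ring to keep some conjugation with the carbonyl in the reactant. The forecaster expected the flattening transition state to force that ring further out of plane and to lose that conjugation. It reasoned that the chlorine would sit comfortably in the plane in both structures. The forecaster judged that the lone pair donation and the inductive pull of chlorine would largely cancel. On balance the forecaster expected the chloro member to have the lower barrier. Damping at the central position should limit the gap between the two members.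

Unless something else is named, an energy here is an electronic energy at ωB97M-V/def2-TZVP on geometries from B3LYP-D3(BJ)/def2-SVP in the gas phase, and a barrier is counted from the reactant at its lowest located minimum. On the ordering of the two members, the blind forecast that the chloro member would have the lower barrier does not hold: the barrier in electronic energy above the reactant at its lowest located minimum at ωB97M-V/def2-TZVP//B3LYP-D3(BJ)/def2-SVP in the gas phase for the 2-methoxyphenyl member, 29.2 kcal/mol, is lower than that for the chloro member, 31.0 kcal/mol. The blind forecast of 1.5 kcal/mol for the gap by which the chloro member would lie below the other, both barriers taken in electronic energy above the reactant at its lowest located minimum at ωB97M-V/def2-TZVP//B3LYP-D3(BJ)/def2-SVP in the gas phase, came out 3.3 kcal/mol too large. In the calculation, the barrier in electronic energy above the reactant at its lowest located minimum at ωB97M-V/def2-TZVP//B3LYP-D3(BJ)/def2-SVP in the gas phase of the chloro member lies 1.8 kcal/mol above that of the 2-methoxyphenyl member.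

The transition states come next, and with them the two bonds to H9. By bond order is meant the Wiberg bond order in the IAO basis, at B3LYP-D3(BJ)/def2-SVP. The bonds to ask about are H9-C9, the one that breaks, and H9-O6, the one that forms. H9-C9 and H9-O6 are about equally far along at the transition state of the chloro member, and H9-C9 and H9-O6 are about equally far along at the transition state of the 2-methoxyphenyl member. Set side by side, the two members are about the same in the H9-O6 distance, the H9-C9 distance, the mean share of their change in bond order that the two forming and breaking bonds have made and the synchronicity, all at the transition state. Along the path, the transition state is central in both members.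

The step ends at `C=C(C)/C(Cl)=C\O` for chlorine and at `C=C(C)/C(=C\O)c1ccccc1OC` for the aryl group. For these end points, the reaction energy in electronic energy between the reactant and the product, each at its lowest located minimum at ωB97M-V/def2-TZVP//B3LYP-D3(BJ)/def2-SVP in the gas phase for the 2-methoxyphenyl member, 8.7 kcal/mol, is lower than that for the chloro member, 10.4 kcal/mol. Beside the barriers already named stands a second pair: the barrier in electronic energy above the reactant at its lowest located minimum at B3LYP-D3(BJ)/def2-SVP in the gas phase for the chloro member, 28.7 kcal/mol, is higher than that for the 2-methoxyphenyl member, 25.7 kcal/mol.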